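Which bonds have to be made and broken in the step `[CH3:6][OH:1].C/[N:2]=[CH:4]/CC1CCCC1>>[CH2:6]=[O:1].C[NH:2][CH2:4]CC1CCCC1`, and what stands at the reacting atoms?

As drawn, from left to right, this step is an uncatalysed transfer of two hydrogens from an alcohol to an imine.

The bonds to make are H6-C4 and H1-N2, and the bonds to break are H6-C6 and O1-H1. The alcohol is methanol: its carbon C6 bears O1 and three hydrogens, H6 among them, and O1 bears H1. The imine carries a methyl group on N2, while C4 bears one hydrogen and a methylene group that links it to a cyclopentane ring. H6 passes from one carbon to another, and H1 passes from oxygen to nitrogen. The two hydrogens leave neighbouring atoms of methanol and arrive on neighbouring atoms of the imine. C6-O1 rises to a double bond, and the product on that side is formaldehyde, with two hydrogens left on C6. C4-N2 drops to a single bond. In the amine, N2 bears the former H1, the methyl group and C4, and C4 bears two hydrogens, the former H6 one of them.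

The structures are the gas-phase ones throughout, and a solvent model is laid on them in single-point calculations; the zero of every barrier is the separated molecules; all barriers rest on electronic energies from B3LYP-D3(BJ)/def2-SVP. This step has a barrier of 19.1 kcal/mol in the gas phase and one of 19.8 kcal/mol in a conductor-like polarizable continuum model of toluene: a change of +0.7 kcal/mol. Taking the 167 counted steps of the class together, the shifts centre on a median of +0.8 kcal/mol, with eight of ten inside +0.4 kcal/mol to +1.1 kcal/mol; this step, itself counted, lies within that span. If a further step of this class is in question, its barrier in the gas phase plus 0.8 kcal/mol stands for the one in the conductor-like model of toluene; the margin that goes with the estimate is 0.4 kcal/mol (so far does the span reach from its median); no error of a continuum model is in that margin, only the spread of the shift. Taking this step as the case, 19.1 kcal/mol plus 0.8 kcal/mol is 19.9 kcal/mol; computed in the conductor-like model of toluene, the barrier is 19.8 kcal/mol; the two lie 0.1 kcal/mol apart, inside the margin; without the 0.8 kcal/mol of the rule the gap is 0.7 kcal/mol. With the geometries unchanged, a better level, ωB97M-V/def2-TZVP, gives this step a gas-phase barrier of 29.9 kcal/mol.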